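The forecaster could see the drawn structures and the bonds that change, and it could see no number from the calculation. For a synthetic chemist that is the usual starting point: a drawing and a question. The reactant `O=[C:5]1[CH2:4][C@@H:3](c2cccc(C(F)(F)F)c2)[O:7]1` is a four-membered cyclic ester. The ring atoms are C3, C4, C5 and O7, with a carbonyl oxygen on C5 and an aryl ring on C3. That aryl ring carries a trifluoromethyl group in the meta position. In this step C4-C5 breaks and C3-O7 breaks. C4-C3 rises to a double bond in the styrene `C=Cc1cccc(C(F)(F)F)c1`, and O7-C5 gains double-bond character in carbon dioxide.

The forecaster reasoned that the ring would open with both bonds breaking at once. The forecaster reasoned that the forming carbon dioxide would ease the barrier because that product would be extremely stable. The forecaster reasoned that positive character would gather on C3 as C3-O7 stretched, and that the benzene ring would stabilise it. It thought the meta trifluoromethyl group would erode some of that support by inductive withdrawal, and that the barrier would end up somewhat above that of an electron-rich aryl. The forecaster pictured both bonds stretched clearly beyond their reactant lengths and short of complete separation. The forecaster expected the carbon-oxygen bond to be the further stretched of the two, since breaking it would create the benzylic centre. The forecaster expected the transition state to sit roughly midway along the path.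

Now for the calculation. To set the terms, the level is ωB97M-V/def2-TZVP//B3LYP-D3(BJ)/def2-SVP in the gas phase and the energies are given in electronic energy, unless something else is named; a barrier is counted from the minimum at the reactant end of the path. The saddle point of this step lies at a barrier of 40.3 kcal/mol in electronic energy above the minimum at the reactant end of the path at ωB97M-V/def2-TZVP//B3LYP-D3(BJ)/def2-SVP in the gas phase. The blind forecast of 35.0 kcal/mol for the barrier in electronic energy above the minimum at the reactant end of the path at ωB97M-V/def2-TZVP//B3LYP-D3(BJ)/def2-SVP in the gas phase came out 5.3 kcal/mol too low. Over the whole step, the calculation has a reaction energy of -13.4 kcal/mol in electronic energy between the minima at the two ends of the path at ωB97M-V/def2-TZVP//B3LYP-D3(BJ)/def2-SVP in the gas phase.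

Next, the carbon-carbon bond of the ring. The optimised structures have a C4-C5 distance of 1.53 Å at the reactant end of the path and a C4-C5 distance of 1.73 Å at the transition state. The forecast of 1.92 Å for C4-C5 came out 0.19 Å too long. For the carbon-oxygen bond, the calculation pairs a C3-O7 distance of 1.46 Å at the reactant end of the path with a C3-O7 distance of 2.23 Å at the transition state. The forecast of 2.02 Å for C3-O7 came out 0.21 Å too short.

The saddle point has a single imaginary frequency of 770i cm-1. C4-C5 makes up 73% of the stretching of the two breaking bonds in the imaginary mode, and C3-O7 makes up 27% of the stretching of the two breaking bonds in the imaginary mode.

Distances tell only part of the story at the bench chemist's level of reading, and the electrons come next. For this part, by bond order is meant the Wiberg bond order in the IAO basis, by charge the IAO charge, at B3LYP-D3(BJ)/def2-SVP. The two breaking bonds appear as C4-C5 with a bond order of 0.62 at the transition state and C3-O7 with a bond order of 0.17. The other two ring bonds come in as C4-C3 with a bond order of 1.22 and O7-C5 with a bond order of 1.49. The charges on the ring oxygen come as O7 with a charge of -0.37 e at the reactant end of the path and O7 with a charge of -0.52 e at the transition state. The carbon that leaves with it has C5 with a charge of 0.53 e at the reactant end of the path and C5 with a charge of 0.57 e at the transition state.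

Those bond orders can be set against the full journey. C4-C5 has covered 34% of the way to its product bond order, and C3-O7 has covered 81% of the way to its product bond order. The two breaking bonds have made 58% of their change in bond order on average, alongside a synchronicity of 0.59 at the transition state.

Last comes the position of the saddle point on the path. The blind forecast that the transition state would be central holds: the saddle point is central.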